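The step as drawn, with the groups on its reacting atoms in plain view, is `C[Si](C)(C)[C:8]1=[CH:10][C@@H:9]2[O:2][C:11](=O)[C@H:1]1[CH:7]=[C:5]2Br>>C[Si](C)(C)[c:8]1[cH:10][cH:9][c:5](Br)[cH:7][cH:1]1.O=[C:11]=[O:2]`. The step drawn here, read from left to right, is a retro-Diels-Alder loss of carbon dioxide from the bicyclic adduct of a 2-pyrone and an alkyne.

In the reactant, the trimethylsilyl group sits on C8 and the bromine sits on C5. Each of these two carbons is one end of a carbon-carbon double bond: C8 is double-bonded to C10, and C5 is double-bonded to C7. C10 and C7 each carry one hydrogen. C1 and C9 are the two bridgeheads, and each of them also carries one hydrogen. C1 is bonded to C8, C7 and the carbonyl carbon C11, while C9 is bonded to C10, C5 and the oxygen O2. Three bridges therefore span C1 and C9: C8 with C10, C7 with C5, and the ester link of C11 and O2, in which C11 also bears its carbonyl oxygen. The silyl-bearing carbon C8 stands next to bridgehead C1, and the bromine-bearing carbon C5 stands next to bridgehead C9. The carbons C1, C8, C10, C9, C5 and C7 make up a six-membered ring.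

Two bonds break, C1-C11 and C9-O2, and this takes the whole ester bridge off the carbon ring. O2-C11 gains double-bond character. Around the ring, C1-C8, C1-C7, C10-C9 and C9-C5 gain double-bond character, while C8-C10 and C7-C5, the two double bonds of the reactant, give up part of theirs. One molecule gives two. The bridge leaves as carbon dioxide, `O=[C:11]=[O:2]`, with C11 now bearing two doubly bonded oxygens. The other product, `C[Si](C)(C)[c:8]1[cH:10][cH:9][c:5](Br)[cH:7][cH:1]1`, has a new benzene ring, with the trimethylsilyl group and the bromine para to each other and a hydrogen on each of C1 and C9.

B3LYP-D3(BJ)/def2-SVP for energies, geometries and harmonic frequencies alike, an ideal gas at 298.15 K and 1 atm; in this class one molecule passes through the saddle point, and barriers count from the reactant at its lowest located minimum. The Gibbs free energy of activation is the electronic barrier plus the changes in zero-point energy and thermal enthalpy, plus the entropy term, which is minus the temperature times the change in entropy. A correction of -1.6 kcal/mol leads from 15.3 kcal/mol in electronic energy to 13.7 kcal/mol in free energy. Over 163 counted reactions of the class: a median of -1.9 kcal/mol, -2.2 kcal/mol to -1.5 kcal/mol for four in five; here it lies inside that range. For a further reaction of the class: its electronic barrier less 1.9 kcal/mol, margin 0.4 kcal/mol: enough in at least four of five counted reactions. For this reaction the median correction gives 13.4 kcal/mol, the computed barrier 13.7 kcal/mol: a gap of 0.3 kcal/mol, inside the margin.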